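Both reactants are the same small molecule, `C=CO`, a vinyl group carrying a hydroxyl group, and they play different parts. In the labelled drawing `O[CH:3]=[CH2:2].[OH:6][CH:4]=[CH2:7]>>O[CH:3]([CH3:2])[CH2:7][CH:4]=[O:6]`, one molecule offers its carbon-carbon double bond: C3 bears a hydroxyl group and one hydrogen, and C2 is the methylene end next to it. The other molecule offers its hydroxyl hydrogen H6, bonded to O6, which sits on C4, and C4 is doubly bonded to the methylene carbon C7. In the product `[CH3:2][CH:3](O)[CH2:7][CH:4]=[O:6]` the hydroxyl group is still on C3, C2 has become a methyl group, and C4 with O6 is an aldehyde. Read off the drawings, C2-H6 forms, C3-C7 forms and O6-H6 breaks. C4-O6 rises to a double bond. C7-C4 drops to a single bond, and C3-C2 drops to a single bond as well. The reacting atoms H6, O6, C4, C7, C3 and C2 make up a ring of six atoms at the transition state.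

From these structures alone, a forecaster reasoned as follows. It reasoned that placing H6 on C2 would leave C3 short of electrons. The forecaster thought that the hydroxyl group on C3 would make up this deficit with its lone pair, so that the hydrogen transfer could run ahead of the carbon-carbon bond. Within the transfer, the forecaster argued that O6-H6 should stretch and weaken before C2-H6 could have any bonding character. The forecaster therefore pictured a path in two stages through one saddle point, with hydrogen transfer expected to come before carbon-carbon closure. The saddle point was expected to be central, since the hydrogen would be partly moved while C3 and C7 would still be apart. For the barrier, the forecaster assumed an uncatalysed neutral process, and it reasoned that the hydroxyl group on C3 and the emerging aldehyde would bring the value down somewhat from that of a plain hydrocarbon case.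

Two conventions come before the numbers: the level is B3LYP-D3(BJ)/def2-SVP in the gas phase and the energies are given in electronic energy, unless something else is named; a barrier is counted from the complex of the two partners; and the bond orders are of Wiberg's kind, in the IAO basis.

On the way up, the atom to watch is H6, between O6 and C2, alongside the gap between C3 and C7. In the calculation, 26% into the stretch of the path in which the bonds change, the electronic energy at B3LYP-D3(BJ)/def2-SVP in the gas phase stands at 21.6 kcal/mol above the complex of the two partners; C2-H6 is 1.53 Å long (bond order 0.25), C3-C7 is 2.49 Å long (0.14), O6-H6 is 1.08 Å long (0.61).

Where along this stretch is the top? The computed path shows that the transition state lies at 33% of the stretch of the path in which the bonds change. The climb comes out as a 25.5 kcal/mol barrier in electronic energy above the complex of the two partners at B3LYP-D3(BJ)/def2-SVP in the gas phase. A single-point energy on the same geometry yields a 30.2 kcal/mol barrier in electronic energy above the complex of the two partners at ωB97M-V/def2-TZVP//B3LYP-D3(BJ)/def2-SVP in the gas phase. On the height, the blind forecast of 30.0 kcal/mol for the barrier in electronic energy above the complex of the two partners at B3LYP-D3(BJ)/def2-SVP in the gas phase was 4.5 kcal/mol too high.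

Past the top, the same three contacts remain the ones to look at, now with attention on C3 and C7. Here, 49% into the stretch of the path in which the bonds change, the electronic energy at B3LYP-D3(BJ)/def2-SVP in the gas phase stands at 19.1 kcal/mol above the complex of the two partners; C2-H6 is 1.12 Å long (bond order 0.79), C3-C7 is 2.32 Å long (0.50), O6-H6 is 1.60 Å long (0.12).

Regarding the place of the saddle point, the blind forecast that the transition state would be central holds: judged by how far the bond changes have come, the transition state is central. The forecast that the path would run in two stages does not hold: the path has a single stage. As to the sequence within the hydrogen transfer, the forecast that O6-H6 would change before C2-H6 along the path stays open: the calculation does not settle it.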